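The ring of eight atoms in which the bonds change at the saddle point belongs to the reaction `[CH3:11][C:7]#[N:9].C[CH:1](C)[CH2:2][OH:8]>>C[CH2:1]C.[O:8]=[CH2:2].[NH:9]=[C:7]=[CH2:11]`. Read round the ring, the atoms run C1, C2, O8, H8, N9, C7, C11, H11 and back to C1.

Two molecules enter and three leave. In `C[CH:1](C)[CH2:2][OH:8]`, O8 carries H8, and C2 is joined to C1, the carbon that bears two methyl groups. In `[CH3:11][C:7]#[N:9]`, C11 carries H11, and C7-N9 is a triple bond. Three bonds break: C11-H11, O8-H8 and C1-C2. Two bonds form: C1-H11 gives `CCC`, and H8-N9 places the hydrogen on nitrogen. C2-O8 rises to a double bond, which leaves `C=O`. C11-C7 also rises to a double bond, and C7-N9 stands as a double bond on the right-hand side, which gives `C=C=N`.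

The saddle point and the minima on both sides were optimised at B3LYP-D3(BJ)/def2-SVP. Each other level treated here is a single point on those structures. What does going to each of these levels do to the barrier of this step? How high is the barrier at each level? And what energy lies between the two sides of the reaction?

What follows is electronic energy at B3LYP-D3(BJ)/def2-SVP in the gas phase wherever nothing else is named, with each barrier counted from the separated molecules.

Start with the level that keeps the basis set of the optimisation: set against B3LYP-D3(BJ)/def2-SVP, B3LYP/def2-SVP//B3LYP-D3(BJ)/def2-SVP raises the barrier, counted from the separated molecules, by 6.5 kcal/mol, both in electronic energy in the gas phase. Two levels remain, and they share a basis set with each other. For the first of these, set against B3LYP-D3(BJ)/def2-SVP, M06-2X/def2-TZVP//B3LYP-D3(BJ)/def2-SVP raises the barrier, counted from the separated molecules, by 10.3 kcal/mol, both in electronic energy in the gas phase. For the second, set against B3LYP-D3(BJ)/def2-SVP, ωB97M-V/def2-TZVP//B3LYP-D3(BJ)/def2-SVP raises the barrier, counted from the separated molecules, by 11.5 kcal/mol, both in electronic energy in the gas phase.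

And the barriers themselves? Keeping the structures of the saddle point and of the minima on both sides as B3LYP-D3(BJ)/def2-SVP gave them, the barrier in electronic energy above the separated molecules in the gas phase is 80.0 kcal/mol at B3LYP-D3(BJ)/def2-SVP, 86.5 kcal/mol at B3LYP/def2-SVP, 90.3 kcal/mol at M06-2X/def2-TZVP and 91.5 kcal/mol at ωB97M-V/def2-TZVP.

The last question concerns the two sides of the drawn reaction, each taken as separate species. The calculation assigns the step a reaction energy in electronic energy between the separate, relaxed molecules of the two sides at B3LYP-D3(BJ)/def2-SVP in the gas phase that comes to 42.3 kcal/mol. Beside it stands a reaction energy in electronic energy between the separate, relaxed molecules of the two sides at B3LYP/def2-SVP//B3LYP-D3(BJ)/def2-SVP in the gas phase that comes to 38.5 kcal/mol. Next comes a reaction energy in electronic energy between the separate, relaxed molecules of the two sides at M06-2X/def2-TZVP//B3LYP-D3(BJ)/def2-SVP in the gas phase that comes to 46.6 kcal/mol. The remaining entry is a reaction energy in electronic energy between the separate, relaxed molecules of the two sides at ωB97M-V/def2-TZVP//B3LYP-D3(BJ)/def2-SVP in the gas phase that comes to 45.1 kcal/mol.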